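Look at the two molecules as they are drawn before you ask anything else. The imine partner is `O=C[N:2]=[CH2:8]`: a terminal methylene carbon, C8, is doubly bonded to N2, and N2 carries a formyl group. The alcohol partner is `C[CH2:1][CH2:4][OH:6]`: O6 bears H6 and sits on the methylene carbon C4, C4 is joined to C1, and C1 carries a methyl group. The products are `[O:6]=[CH2:4]` and `C[CH2:1][CH2:8][NH:2]C=O`.

Which bonds must change to get there? C1-C8 forms and H6-N2 forms. C4-C1 breaks and O6-H6 breaks. C4-O6 rises to a double bond, and C8-N2 drops to a single bond. Trace the atoms round, C1, C4, O6, H6, N2, C8, and you see that the reacting atoms form a ring of six atoms at the transition state.

What would somebody expect who sees only these drawings? The forecaster reasoned that moving an alkyl group is costly, because a saturated carbon-carbon bond should have to stretch before the new bond to C8 could pay anything back. It thought that the formyl group would help the hydrogen transfer rather than the carbon transfer. The hydroxyl hydrogen was therefore expected to move first, and the forecaster pictured negative character on O6 that would then push the ethyl group onto C8. The path was thus expected to run in two stages through a single transition state, the hydrogen shift and then the alkyl shift. The forecaster argued that the heavy atoms would dominate the barrier, so that the transition state should come late. For the barrier it guessed a value that it thought usual for uncatalysed transfers of this kind.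

Now walk along the computed path. Two conventions come before anything else. On energies, unless something else is named, an energy here is an electronic energy at B3LYP-D3(BJ)/def2-SVP in the gas phase, and a barrier is counted from the complex of the two partners. On bonding, the bond orders are of Wiberg's kind, in the IAO basis and the charges are IAO charges.

Where do the four bonds stand at the reactant end of the stretch? There, 1% into the stretch of the path in which the bonds change, the electronic energy at B3LYP-D3(BJ)/def2-SVP in the gas phase stands at 16.4 kcal/mol above the complex of the two partners; C1-C8 is 2.74 Å long (bond order 0.03), H6-N2 is 1.72 Å long (0.12), C4-C1 is 1.57 Å long (0.98), O6-H6 is 0.98 Å long (0.75).

Next, look for the top of the profile. The path's own summit is a barrier of 62.8 kcal/mol in electronic energy above the complex of the two partners at B3LYP-D3(BJ)/def2-SVP in the gas phase. On the same geometry, a second functional returns a barrier of 71.5 kcal/mol in electronic energy above the complex of the two partners at ωB97M-V/def2-TZVP//B3LYP-D3(BJ)/def2-SVP in the gas phase. As to the height, the blind forecast of 47.0 kcal/mol for the barrier in electronic energy above the complex of the two partners at B3LYP-D3(BJ)/def2-SVP in the gas phase lies 15.8 kcal/mol under the calculated value.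

And where on the stretch does that summit sit? The transition state comes at 55% of the stretch of the path in which the bonds change. Regarding its position, the blind forecast that the transition state would be late does not hold: judged by how far the bond changes have come, the transition state is central.

How does the hydrogen travel between its two partners, O6 and N2? In the calculation, along the path O6-H6 and H6-N2 change together. What about the hydrogen against the new carbon-carbon bond? Turning to that sequence: the blind forecast that O6-H6 would change before C1-C8 along the path stays open: the calculation does not settle it. The forecast that the path would run in two stages does not hold: the path runs in one stage.

Finally, go to the product end and check the same four bonds once again, the two to H6 and the two at C1. Here, 99% into the stretch of the path in which the bonds change, the electronic energy at B3LYP-D3(BJ)/def2-SVP in the gas phase stands at 27.5 kcal/mol above the complex of the two partners; C1-C8 is 1.92 Å long (bond order 0.87), H6-N2 is 1.01 Å long (0.84), C4-C1 is 2.46 Å long (0.05), O6-H6 is 1.82 Å long (0.06).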